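A blind forecaster had the drawn structures, the bonds that change and the question to answer; it had no number from the calculation. The reaction in front of it is `COC(=O)O[C:4]1=[C:10](F)[C:5](=[O:8])[C:1](=[O:6])[O:7]1>>COC(=O)O[C:4]([C:10](F)=[C:5]=[O:8])=[O:7].[C-:1]#[O+:6]`. The step drawn here, read from left to right, is a loss of carbon monoxide from a furan-2,3-dione to an alpha-oxoketene. The ring holds five atoms: C1, C5, C10, C4 and O7. C1 carries O6 as a carbonyl group and is bound to O7 on one side and to C5 on the other. C5 carries O8, C10 carries the fluorine, and C4 carries the oxygen of the carbonate group. Reading across the arrow, O7-C1 and C1-C5 break, so C1 and O6 leave as carbon monoxide. Both breaking bonds end at C1, which ties the leaving carbon monoxide to the remaining chain at two points. In the open chain, C10-C4 drops to a single bond, and C5-C10 and O7-C4 rise to double bonds; in the leaving carbon monoxide, C1-O6 rises to a triple bond. The product keeps the fluorine on C10 and the carbonate group on C4, O7 ends as a carbonyl oxygen on C4, and O8 stays on C5 as the ketene oxygen.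

The forecaster reasoned that the two breaking bonds should part out of step. It reasoned that C1-C5 should stretch first because the neighbouring electron-poor carbonyl centers would already weaken it. Stretching that bond should let C1 develop acylium character with support from the lone pairs of O7. The forecaster concluded that O7-C1 should lag and stay only partly broken at the transition state. C1-C5 was thought to be stretched strongly at that point. It concluded that the transition state should be central on the path. The forecaster judged that this step should need real heating, and it concluded that the barrier should answer to that demand.

Three questions then stand open for the calculation: how far each breaking bond stretches, how the transition state looks, and how high the barrier stands. The optimised saddle point comes next, one breaking bond at a time. At the ketone carbon, the ring starts with C1-C5 measuring 1.56 Å at the reactant end of the path and reaches C1-C5 measuring 2.02 Å at the transition state. The forecast of 2.15 Å for C1-C5 came out 0.13 Å too long, which counts as a hit. At the ring oxygen, the calculation has O7-C1 measuring 1.40 Å at the reactant end of the path, and the optimised saddle point has O7-C1 measuring 2.23 Å at the transition state. The forecast of 1.72 Å for O7-C1 came out 0.51 Å too short.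

Charges are IAO charges and bond orders are Wiberg bond orders in the IAO basis, at B3LYP-D3(BJ)/def2-SVP. On that scale, the next matter is how far each breaking bond has travelled at the saddle point. The bond order of O7-C1 at the transition state, 0.15, is smaller than that of C1-C5, 0.39. O7-C1 has made 84% of its change in bond order at the transition state, and C1-C5 has made 55% of its change in bond order. On average the two breaking bonds stand at 70% of their change in bond order. The blind forecast that the transition state would be central does not hold: the saddle point is late. As for the sequence, along the path C1-C5 lags behind O7-C1. The blind forecast that C1-C5 would lead and O7-C1 would lag does not hold. The two breaking bonds share a synchronicity of 0.79 at the transition state. Regarding the overall shape, the path has a single stage. In the remaining chain, the calculation shows an O7-C4 bond order of 1.64 at the transition state, a C5-C10 bond order of 1.41 and a C10-C4 bond order of 1.13. The departing unit carries a C1-O6 bond order of 2.45, and the ketene end carries a C5-O8 bond order of 1.93. Charge at the ketone carbon moves as well. The atom C5 has 0.27 e on C5 at the reactant end of the path and 0.38 e on C5 at the transition state.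

Energies come at the end, beginning with the two sides of the arrow. Unless the sentence names something else, read every energy as electronic energy at ωB97M-V/def2-TZVP on geometries from B3LYP-D3(BJ)/def2-SVP in the gas phase and every barrier as measured from the reactant at its lowest located minimum. Across the arrow, the step carries a reaction energy of 9.7 kcal/mol in electronic energy between the separate, relaxed molecules of the two sides at ωB97M-V/def2-TZVP//B3LYP-D3(BJ)/def2-SVP in the gas phase. Two media enter next. For acetonitrile, at B3LYP-D3(BJ)/def2-SVP, in electronic energy, the SMD (solvation model based on density) continuum model of acetonitrile in place of the gas phase raises the barrier, counted from the reactant at its lowest located minimum, by 3.2 kcal/mol. For toluene, at B3LYP-D3(BJ)/def2-SVP, in electronic energy, the SMD (solvation model based on density) continuum model of toluene in place of the gas phase raises the barrier, counted from the reactant at its lowest located minimum, by 2.1 kcal/mol. The remaining question is how the barrier depends on the method. With the saddle point and the minima on both sides kept as optimised at B3LYP-D3(BJ)/def2-SVP, the barrier in electronic energy above the reactant at its lowest located minimum in the gas phase comes to 22.6 kcal/mol at B3LYP-D3(BJ)/def2-SVP, 21.0 kcal/mol at B3LYP-D3(BJ)/6-31G(d), 18.4 kcal/mol at B3LYP-D3(BJ)/def2-TZVP, 26.2 kcal/mol at PBE0-D3(BJ)/def2-TZVP and 21.3 kcal/mol at ωB97M-V/def2-TZVP. The blind forecast of 33.0 kcal/mol for the barrier in electronic energy above the reactant at its lowest located minimum at ωB97M-V/def2-TZVP//B3LYP-D3(BJ)/def2-SVP in the gas phase came out 11.7 kcal/mol too high.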